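Question: for the step `CO[C:3](COC/[CH:1]=[CH:5]/[CH:7]=[CH2:6])=[CH2:9]>>CO[C@@:3]12COC[C@H:1]1[CH:5]=[CH:7][CH2:6][CH2:9]2`, how high is the barrier and how large is the reaction energy at each of three levels of theory?

Two bonds have to be made, C6-C9 and C1-C3, and no bond is drawn as broken outright: C5-C1, C6-C7 and C9-C3 each drop to a single bond, and C7-C5 rises to a double bond. In the reactant, C1, C5, C7 and C6 are the four carbons of the conjugated chain, while C3 and C9 are the two carbons of the separate double bond, and C3 carries the methoxy group. C3 and C1 are linked by a tether of methylene, oxygen and methylene, so the product has a five-membered ring beside the six-membered ring C1, C5, C7, C6, C9, C3. The step drawn here, read from left to right, is an intramolecular Diels-Alder reaction.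

The saddle point and the minima on both sides were optimised at B3LYP-D3(BJ)/def2-SVP, and each other level here is a single point on those geometries. At the saddle point the two rings meet at a reacting carbon-carbon bond, and the ring fusion is trans. Three questions are open. How high is the barrier at the level of the geometry? What does a single point with the same basis set give? And what does a single point with a different basis set give?

For the energies, unless something else is named, barriers are counted from the reactant at its lowest located minimum and given in electronic energy, in the gas phase, at B3LYP-D3(BJ)/def2-SVP. The calculation assigns the step a 24.2 kcal/mol barrier above the reactant at its lowest located minimum, in electronic energy at B3LYP-D3(BJ)/def2-SVP in the gas phase. From one end of the step to the other, it finds a -26.8 kcal/mol reaction energy between the reactant and the product, each at its lowest located minimum, in electronic energy at B3LYP-D3(BJ)/def2-SVP in the gas phase.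

The first single point keeps the basis set, and there the step has a 31.7 kcal/mol barrier above the reactant at its lowest located minimum, in electronic energy at B3LYP/def2-SVP//B3LYP-D3(BJ)/def2-SVP in the gas phase. Its figure for the two ends is a -21.4 kcal/mol reaction energy between the reactant and the product, each at its lowest located minimum, in electronic energy at B3LYP/def2-SVP//B3LYP-D3(BJ)/def2-SVP in the gas phase. Going from B3LYP-D3(BJ)/def2-SVP to B3LYP/def2-SVP//B3LYP-D3(BJ)/def2-SVP, in electronic energy in the gas phase, raises the barrier, counted from the reactant at its lowest located minimum, by 7.5 kcal/mol.

The second single point uses the other basis set, and its result for the saddle point is a 24.2 kcal/mol barrier above the reactant at its lowest located minimum, in electronic energy at B3LYP-D3(BJ)/6-31G(d)//B3LYP-D3(BJ)/def2-SVP in the gas phase. For the two ends it yields a -26.6 kcal/mol reaction energy between the reactant and the product, each at its lowest located minimum, in electronic energy at B3LYP-D3(BJ)/6-31G(d)//B3LYP-D3(BJ)/def2-SVP in the gas phase. Going from B3LYP-D3(BJ)/def2-SVP to B3LYP-D3(BJ)/6-31G(d)//B3LYP-D3(BJ)/def2-SVP, in electronic energy in the gas phase, moves the barrier, counted from the reactant at its lowest located minimum, by 0.0 kcal/mol: the two values count as about the same.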